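In `Cl[C:4]1=[C:6](Oc2ccccc2)[C@@H:2]2CC[C@H:5]1[C:3]2=[O:1]>>[O+:1]#[C-:3].Cl[C:4]1=[CH:5]CC[CH:2]=[C:6]1Oc1ccccc1`, the carbonyl carbon C3 is bonded to C2 and C5, and each of these two carbons carries one hydrogen. C5 is bonded to C4, which bears the chlorine, and C2 is bonded to C6, which bears the phenoxy group.

As drawn, from left to right, this step is a cheletropic loss of carbon monoxide from a cyclic ketone to a diene.

The reactant `[O:1]=[C:3]1[C@H:2]2CC[C@@H:5]1[C:4](Cl)=[C:6]2Oc1ccccc1` is a bicyclic ketone with C2 and C5 as its bridgeheads. Three bridges link them: the carbonyl carbon C3, a pair of methylene groups, and the two alkene carbons C4 and C6. The products are `[C-:3]#[O+:1]`, carbon monoxide, drawn with a positive charge on O1 and a negative charge on C3, and the diene `Cl[C:4]1=[CH:5]CC[CH:2]=[C:6]1Oc1ccccc1`, which has a six-membered ring. Two bonds break, C5-C3 and C2-C3. C5-C4 rises to a double bond, and C6-C2 rises to a double bond. C4-C6 drops to a single bond. C3-O1 is drawn as a double bond in the ketone and as a triple bond in carbon monoxide. The four diene carbons are, in sequence, C5, C4, C6 and C2. The chlorine and the phenoxy group stand on the two inner carbons, while each end carbon carries one hydrogen and is bonded to a methylene carbon.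

Every structure stays as optimised in the gas phase; a solvent model changes the energy alone; barriers are told in electronic energy, at B3LYP-D3(BJ)/def2-SVP; as its zero a barrier has the reactant at its lowest located minimum. From a conductor-like polarizable continuum model of acetonitrile to the SMD (solvation model based on density) continuum model of acetonitrile this step's barrier goes from 35.0 kcal/mol to 36.3 kcal/mol; the shift with the change of model is +1.3 kcal/mol. Across the 453 steps counted in this class, the shifts centre on a median of +1.3 kcal/mol, with eight of ten inside +1.0 kcal/mol to +2.1 kcal/mol; this step, itself counted, lies within that span. Should a further step of the class come up, its barrier in the conductor-like model of acetonitrile plus 1.3 kcal/mol stands for the one in the SMD model of acetonitrile; the margin that goes with the estimate is 0.8 kcal/mol, the span's greatest distance from the median; that margin is on the change of model alone; more than half of the median shift is margin here (0.8 kcal/mol of 1.3 kcal/mol): the direction carries to a further step, the size much less so. For the step at hand, 35.0 kcal/mol plus 1.3 kcal/mol gives 36.3 kcal/mol, the very value computed in the SMD model of acetonitrile, to the tenth; without the 1.3 kcal/mol of the rule the gap is 1.3 kcal/mol.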